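`N#CC[N:1]=[N+:2]=[N-:6].COC(=O)[CH:5]=[CH2:4]`

On seeing the two structures, the forecaster thought of a single ring closure. It reasoned that the azide would add across the alkene through one transition state. The ester group, the forecaster argued, should make the methylene carbon C4 the electrophilic end of the alkene. The terminal nitrogen N6 was mistaken for the nucleophilic end of the azide, which is in fact the substituted nitrogen N1, so the contact of N6 with C4 was expected to be the shorter one at the saddle point. By the same mistake the forecaster judged N1 a poorer nucleophile; it also expected C5 to be a poorer place to attack, so the distance from N1 to C5 should stay longer. The cyanomethyl group on N1 was expected to cost some activation energy. The forecaster reasoned that azide additions to such alkenes would be moderately slow thermal processes, and it guessed the barrier from that. The forecaster concluded that the transition state would be central, since both contacts should still be long against the product and the alkene only partly pyramidalised.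

What has to be settled before any number is who is who: partner A is `N#CC[N:1]=[N+:2]=[N-:6]`, which bears N1, N2 and N6, and partner B is `[CH2:4]=[CH:5]C(=O)OC`, which bears C4 and C5. As drawn, N1-C5 forms and N6-C4 forms, and the product holds a ring of five atoms.

Is the located structure a saddle point at all? The optimised geometry carries a single imaginary frequency of 388i cm-1, and along the path the bonds change in one stage.

How long is the contact at the methylene end? The geometry has N6-C4 measuring 2.07 Å at the transition state, against N6-C4 measuring 1.48 Å at the product end of the path. On this distance, the blind forecast of 2.10 Å for N6-C4 at the transition state came out 0.03 Å too long, which counts as a hit.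

And the contact at the carbon that bears the ester group? Here the saddle point shows N1-C5 measuring 2.17 Å, with N1-C5 measuring 1.47 Å at the product end of the path. The blind forecast of 2.35 Å for N1-C5 at the transition state came out 0.18 Å too long.

Lengths alone do not say how much bonding is present, and a definition is needed: by bond order is meant the Wiberg bond order in the IAO basis, by charge the IAO charge, at B3LYP-D3(BJ)/def2-SVP. With that fixed, the bond order of N1-C5 at the transition state, 0.30, is smaller than that of N6-C4, 0.41. The alkene keeps a C5-C4 bond order of 1.50 at the transition state. Set against the whole change, the two forming bonds have made 36% of their change in bond order on average. Where on the path, then, does the saddle point lie? The answer: the blind forecast that the transition state would be central does not hold: the saddle point is early.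

How high is the climb, and from where is it counted? The convention comes before the energy: the level is ωB97M-V/def2-TZVP//B3LYP-D3(BJ)/def2-SVP in the gas phase and the energies are given in electronic energy, unless something else is named; a barrier is counted from the complex of the two partners. How much does the answer depend on the functional? For this step, on the geometries optimised at B3LYP-D3(BJ)/def2-SVP, the saddle point's and those of the minima on both sides, the barrier in electronic energy above the complex of the two partners in the gas phase comes to 16.4 kcal/mol at B3LYP-D3(BJ)/def2-SVP, 22.6 kcal/mol at M06-2X/def2-TZVP, 19.7 kcal/mol at ωB97X-D/def2-SVP, 22.3 kcal/mol at ωB97X-D/def2-TZVP and 20.7 kcal/mol at ωB97M-V/def2-TZVP. At the far end of the path stands a -24.7 kcal/mol reaction energy in electronic energy between the minima at the two ends of the path at ωB97M-V/def2-TZVP//B3LYP-D3(BJ)/def2-SVP in the gas phase. The value to be judged is a 20.7 kcal/mol barrier in electronic energy above the complex of the two partners at ωB97M-V/def2-TZVP//B3LYP-D3(BJ)/def2-SVP in the gas phase. As to that height, the blind forecast of 21.0 kcal/mol for the barrier in electronic energy above the complex of the two partners at ωB97M-V/def2-TZVP//B3LYP-D3(BJ)/def2-SVP in the gas phase came out 0.3 kcal/mol too high, which counts as a hit.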